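`C[C:4]1=[CH:1][CH2:7][CH2:5][CH:3]=[C:10]1c1ccco1.[CH:8]#[CH:13]`

The six-membered ring of `C[C:4]1=[CH:1][CH2:7][CH2:5][CH:3]=[C:10]1c1ccco1` carries a methyl group on C4 and, on the neighbouring C10, a furan ring joined through a carbon next to its oxygen. The ring double bonds are C4-C1 and C3-C10. The other two ring atoms, C7 and C5, are adjacent methylene carbons, and neither bears a substituent beyond its hydrogens. C1 stands between C7 and C4, and C3 stands between C5 and C10. The partner is acetylene, C8 and C13, with one hydrogen on each carbon. The whole reaction as drawn is `C[C:4]1=[CH:1][CH2:7][CH2:5][CH:3]=[C:10]1c1ccco1.[CH:8]#[CH:13]>>C[c:4]1[cH:1][cH:7][cH:5][cH:3][c:10]1-c1ccco1.[CH2:8]=[CH2:13]`.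

As drawn, from left to right, this step is a transfer of two hydrogens from a cyclohexadiene to an alkyne, drawn as one step.

Which bonds must change? Comparing the two sides, H7 moves from C7 to C8, and H5 moves from C5 to C13. Two bonds form, H7-C8 and H5-C13. Two break, H7-C7 and C5-H5. C7-C5 gains double-bond character, as do C7-C1 and C5-C3, and the six-membered ring becomes a benzene ring. The triple bond of acetylene becomes the double bond of ethylene.

How high is the climb to this saddle point? Here the level is ωB97M-V/def2-TZVP//B3LYP-D3(BJ)/def2-SVP in the gas phase, energies are told in electronic energy and a barrier is measured from the separated molecules, save where something else is named. For the step as drawn, the calculation finds a barrier of 34.4 kcal/mol in electronic energy above the separated molecules at ωB97M-V/def2-TZVP//B3LYP-D3(BJ)/def2-SVP in the gas phase.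

What becomes of that number when the count starts elsewhere? The two partners also form a complex, and this minimum at the reactant end of the path is a starting point of its own. From it, the same saddle point has a barrier of 37.9 kcal/mol in electronic energy above the complex of the two partners at ωB97M-V/def2-TZVP//B3LYP-D3(BJ)/def2-SVP in the gas phase. How far apart are the two zeros at the level of the geometry? Counted from the complex of the two partners the barrier in electronic energy at B3LYP-D3(BJ)/def2-SVP in the gas phase is 5.1 kcal/mol higher than counted from the separated molecules. The depth of the complex is no sharp number here: in a double-zeta basis close partners borrow each other's basis functions, and that lowers both the complex and the transition state by a few kcal/mol against the separated molecules.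

What do other levels give when the geometries stay as they are? The barrier in electronic energy above the separated molecules in the gas phase, always with the saddle point and the minima on both sides as optimised at B3LYP-D3(BJ)/def2-SVP, comes to 23.5 kcal/mol at B3LYP-D3(BJ)/def2-SVP, 25.4 kcal/mol at B3LYP-D3(BJ)/6-31G(d), 32.1 kcal/mol at ωB97X-D/6-311+G(d,p), 32.0 kcal/mol at ωB97X-D/def2-TZVP and 34.4 kcal/mol at ωB97M-V/def2-TZVP.

How does each of these compare with the level of the geometry? Each shift starts from that one reference. Going from B3LYP-D3(BJ)/def2-SVP to B3LYP-D3(BJ)/6-31G(d)//B3LYP-D3(BJ)/def2-SVP, in electronic energy in the gas phase, raises the barrier, counted from the separated molecules, by 1.9 kcal/mol. Next, going from B3LYP-D3(BJ)/def2-SVP to ωB97X-D/6-311+G(d,p)//B3LYP-D3(BJ)/def2-SVP, in electronic energy in the gas phase, raises the barrier, counted from the separated molecules, by 8.6 kcal/mol. Then, going from B3LYP-D3(BJ)/def2-SVP to ωB97X-D/def2-TZVP//B3LYP-D3(BJ)/def2-SVP, in electronic energy in the gas phase, raises the barrier, counted from the separated molecules, by 8.5 kcal/mol.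

Where does the step lead once both hydrogens have moved? The benzene ring keeps its methyl group and its furan ring, and acetylene has become ethylene. The step has a reaction energy that comes to -49.1 kcal/mol in electronic energy between the minima at the two ends of the path at ωB97M-V/def2-TZVP//B3LYP-D3(BJ)/def2-SVP in the gas phase. The step shows a reaction energy that comes to -54.1 kcal/mol in electronic energy between the minima at the two ends of the path at B3LYP-D3(BJ)/def2-SVP in the gas phase.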